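How close can somebody come to the barrier and transition state of this step with nothing but the structures to go on?

Start with what the forecaster could see and what it could not. It had the structures, the bonds that change, the level, the medium and the question asked, and it had no number from the calculation. So let us stand where it stood and look at the drawing. The step as drawn is `CC(=O)/[CH:5]=[N+:4](\C)[CH2-:9].C[C:1]#[C:2]C(F)F>>CC(=O)[C@H:5]1[N:4](C)[CH2:9][C:1](C)=[C:2]1C(F)F`. The step drawn here, read from left to right, is a 1,3-dipolar cycloaddition of an azomethine ylide to an alkyne. Partner A is `[CH2-:9]/[N+:4](C)=[CH:5]/C(C)=O`, which bears N4, C5 and C9, and partner B is `C[C:1]#[C:2]C(F)F`, which bears C1 and C2.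

Read the drawing slowly, atom by atom, as you would at your desk with a pencil. In partner A, N4 carries a formal positive charge and a methyl group. N4 is double-bonded to C5, and C5 bears one hydrogen and an acetyl group. The third neighbour of N4 is C9, a methylene end with a formal negative charge. In partner B, C1 and C2 share a triple bond, with a methyl group on C1 and a difluoromethyl group on C2. Two bonds form, C5-C2 and C9-C1. The product holds a five-membered ring with one carbon-carbon double bond in it.

Now for the forecaster's line of thought. The forecaster reasoned that the acetyl group would spread the negative charge of partner A. It thought that the difluoromethyl group would activate the triple bond weakly. The forecaster assumed that the unsubstituted C9 would keep the most carbanion character. From there it expected C9-C1 to be the shorter of the two forming bonds at the saddle point. It judged that the difluoromethyl group would ease the addition somewhat and that the acetyl group would hinder it slightly. It pictured a transition state that would sit early, with both forming bonds still long.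

Now we can open the calculation and take one question at a time. How high is the climb? What follows is electronic energy at ωB97M-V/def2-TZVP on geometries from B3LYP-D3(BJ)/def2-SVP in the gas phase, with each barrier counted from the complex of the two partners, wherever nothing else is named. The barrier in electronic energy above the complex of the two partners in the gas phase, always with the saddle point and the minima on both sides as optimised at B3LYP-D3(BJ)/def2-SVP, comes to 9.1 kcal/mol at B3LYP-D3(BJ)/def2-SVP, 9.3 kcal/mol at M06-2X/6-311+G(d,p), 8.7 kcal/mol at M06-2X/6-31G(d), 10.8 kcal/mol at ωB97X-D/6-311+G(d,p) and 9.8 kcal/mol at ωB97M-V/def2-TZVP. The blind forecast of 14.0 kcal/mol for the barrier in electronic energy above the complex of the two partners at ωB97M-V/def2-TZVP//B3LYP-D3(BJ)/def2-SVP in the gas phase proved 4.2 kcal/mol too high.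

Does the medium move that barrier? The barrier, counted from the complex of the two partners, moves by 0.3 kcal/mol on the way from the gas phase into the SMD (solvation model based on density) continuum model of acetonitrile, at B3LYP-D3(BJ)/def2-SVP, in electronic energy: the two values count as about the same. The barrier, counted from the complex of the two partners, moves by 0.1 kcal/mol on the way from the gas phase into the SMD (solvation model based on density) continuum model of toluene, at B3LYP-D3(BJ)/def2-SVP, in electronic energy: the two values count as about the same.

And how much energy separates the two ends of the step? Here the calculation has a reaction energy of -65.9 kcal/mol in electronic energy between the minima at the two ends of the path at ωB97M-V/def2-TZVP//B3LYP-D3(BJ)/def2-SVP in the gas phase. How many stages does the path go through? The path has a single stage.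

Next, the orbitals of the two partners, taken one partner at a time. Start with the HOMO of partner A at -5.2 eV at B3LYP-D3(BJ)/def2-SVP and the LUMO of partner A at -1.5 eV at B3LYP-D3(BJ)/def2-SVP. Beside them stand the HOMO of partner B at -7.8 eV at B3LYP-D3(BJ)/def2-SVP and the LUMO of partner B at 0.2 eV at B3LYP-D3(BJ)/def2-SVP. Set across the two partners, the gap from the HOMO of partner A to the LUMO of partner B at B3LYP-D3(BJ)/def2-SVP, 5.5 eV, is smaller than the gap from the HOMO of partner B to the LUMO of partner A at B3LYP-D3(BJ)/def2-SVP, 6.3 eV.

Then the charge. By bond order is meant the Wiberg bond order in the IAO basis, by charge the IAO charge, at B3LYP-D3(BJ)/def2-SVP. How much charge has crossed between the partners? Partner A has given up 0.13 e of charge at the transition state, and partner B has taken up 0.13 e of charge at the transition state.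

Now stand at the saddle point and look at the two forming bonds, one at a time. The optimised structure has C5-C2 at 2.52 Å at the transition state. The forecast of 2.50 Å for C5-C2 proved 0.02 Å too short, which counts as a hit. The companion bond appears with C9-C1 at 2.31 Å. The forecast of 2.20 Å for C9-C1 proved 0.11 Å too short, which counts as a hit. For comparison, the finished ring has C5-C2 at 1.52 Å at the product end of the path and C9-C1 at 1.52 Å.

How far have the bonds come by the saddle point? The bond orders show C5-C2 with a bond order of 0.19 at the transition state and C9-C1 with a bond order of 0.26. Alongside them stand C2-C1 with a bond order of 2.51 and C9-N4 with a bond order of 1.39. C5-C2 has covered 20% of the way to its product bond order, and C9-C1 has covered 27% of the way to its product bond order. On average the two forming bonds stand at 23% of their change in bond order. The blind forecast that the transition state would be early holds: this is an early transition state.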